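I start from the drawing: `C[C:8]#[N+:3][C-:5](C1CCC1)[C:2](C)=[O:1]>>C[c:8]1[n:3][c:5](C2CCC2)[c:2](C)[o:1]1`. C8 carries a methyl group and has a triple bond to N3, which bears the formal plus charge. N3 is bonded to C5, which bears the formal minus charge. C5 also carries the cyclobutyl ring and is bonded to C2. C2 carries a methyl group of its own and has a double bond to O1.

Now the other side: `C[c:8]1[n:3][c:5](C2CCC2)[c:2](C)[o:1]1`. That product has a five-membered ring. I walk around it: O1, C2, C5, N3, C8, and back to O1. The one new bond is C8-O1, and it closes the ring. C2-O1 drops to a single bond. C5-C2 rises to a double bond, and C8-N3 drops from a triple to a double bond. No bond breaks as drawn, and reactant and product are isomers.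

As drawn, from left to right, this step is a ring closure of a C-acyl nitrile ylide to an oxazole.

Three questions come next. How high is the barrier? From which starting point do I count it? How far does the number move with level and medium?

I need an energy now, and I fix the convention: barriers are counted from the reactant at its lowest located minimum; unless something else is named they are given in electronic energy, in the gas phase, at ωB97M-V/def2-TZVP//B3LYP-D3(BJ)/def2-SVP. The calculation gives a barrier in electronic energy above the reactant at its lowest located minimum at ωB97M-V/def2-TZVP//B3LYP-D3(BJ)/def2-SVP in the gas phase that comes to 2.5 kcal/mol.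

Next, the starting point. The minimum at the reactant end of the path is a zero of its own. Counted from there, I get a barrier in electronic energy above the minimum at the reactant end of the path at ωB97M-V/def2-TZVP//B3LYP-D3(BJ)/def2-SVP in the gas phase that comes to 1.2 kcal/mol.

Now I keep the geometries and change the level. On the geometries optimised at B3LYP-D3(BJ)/def2-SVP, the saddle point's and those of the minima on both sides, the barrier in electronic energy above the reactant at its lowest located minimum in the gas phase comes to 4.1 kcal/mol at B3LYP-D3(BJ)/def2-SVP, 4.2 kcal/mol at B3LYP/6-31G(d), 4.2 kcal/mol at M06-2X/6-31G(d), 4.2 kcal/mol at M06-2X/def2-TZVP and 2.5 kcal/mol at ωB97M-V/def2-TZVP.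

I take the shifts one at a time. To begin, in electronic energy in the gas phase, the change from B3LYP-D3(BJ)/def2-SVP to B3LYP/6-31G(d)//B3LYP-D3(BJ)/def2-SVP moves the barrier, counted from the reactant at its lowest located minimum, by 0.1 kcal/mol, which counts as about the same. Next, in electronic energy in the gas phase, the change from B3LYP-D3(BJ)/def2-SVP to M06-2X/6-31G(d)//B3LYP-D3(BJ)/def2-SVP moves the barrier, counted from the reactant at its lowest located minimum, by 0.1 kcal/mol, which counts as about the same. Then, in electronic energy in the gas phase, the change from B3LYP-D3(BJ)/def2-SVP to M06-2X/def2-TZVP//B3LYP-D3(BJ)/def2-SVP moves the barrier, counted from the reactant at its lowest located minimum, by 0.1 kcal/mol, which counts as about the same.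

The medium comes last. Going from the gas phase to a conductor-like polarizable continuum model of acetonitrile at B3LYP-D3(BJ)/def2-SVP, in electronic energy, raises the barrier, counted from the reactant at its lowest located minimum, by 1.1 kcal/mol. Then, going from the gas phase to the SMD (solvation model based on density) continuum model of acetonitrile at B3LYP-D3(BJ)/def2-SVP, in electronic energy, raises the barrier, counted from the reactant at its lowest located minimum, by 1.4 kcal/mol. I change the solvent too: going from the gas phase to a conductor-like polarizable continuum model of toluene at B3LYP-D3(BJ)/def2-SVP, in electronic energy, moves the barrier, counted from the reactant at its lowest located minimum, by 0.5 kcal/mol, which counts as about the same.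

Where does the step lead? The step has a reaction energy in electronic energy between the minima at the two ends of the path at B3LYP-D3(BJ)/def2-SVP in the gas phase that comes to -44.4 kcal/mol. I also note a reaction energy in electronic energy between the minima at the two ends of the path at ωB97M-V/def2-TZVP//B3LYP-D3(BJ)/def2-SVP in the gas phase that comes to -52.2 kcal/mol.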